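What happens to the bonds of this sultine as it gives up sulfur dioxide, and how high is the barrier of that step?

The bonds change in a ring: at the saddle point the reacting atoms form a ring of six atoms, and the shape of that transition state is exo. Written with its labels, the step is `COc1cccc([C:3]2=[C:7](C)[CH2:9][S@@:6](=O)[O:1][CH2:5]2)c1>>COc1cccc([C:3]([C:7](C)=[CH2:9])=[CH2:5])c1.O=[S:6]=[O:1]`. The step drawn here, read from left to right, is a retro-hetero-Diels-Alder loss of sulfur dioxide from a sultine to a diene.

Take the reactant as drawn. It is one molecule with a six-membered ring in which S6 is bonded to O1. From O1 the ring runs to the methylene carbon C5, then to C3, across a double bond to C7, on to the methylene carbon C9 and back to S6. C5 and C9 each carry two hydrogens, while C3 and C7 carry none. C3 bears a phenyl ring with a methoxy group in the meta position, and C7 bears a methyl group. S6 carries a second oxygen outside the ring, joined to it by a double bond, and S6 is drawn with a defined configuration.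

Two bonds break in this step: C9-S6, between carbon and sulfur, and C5-O1, between carbon and oxygen. The ring opens at both, and one molecule becomes two. C7-C3 drops to a single bond. C9-C7 rises to a double bond, and C3-C5 rises to a double bond as well. O1-S6 rises to a double bond too. In the diene, C5 and C9 are now terminal methylene carbons, each bonded to one carbon. In sulfur dioxide, S6 bears O1 and the second oxygen and has no bond to carbon.

B3LYP-D3(BJ)/def2-SVP for energies, geometries and harmonic frequencies alike, an ideal gas at 298.15 K and 1 atm; in this class one molecule passes through the saddle point, and barriers count from the reactant at its lowest located minimum. To reach a free energy of activation the electronic barrier is corrected for zero-point energy, for thermal enthalpy and, through minus the temperature times its change, for entropy. This step's barrier is 21.5 kcal/mol in electronic energy and 20.1 kcal/mol in free energy: a correction of -1.4 kcal/mol. -1.9 kcal/mol is the median correction over 324 of the class's steps, and -2.3 kcal/mol to -1.2 kcal/mol holds four in five of them; the step told here lies inside that range. To estimate a further step of this class, take 1.9 kcal/mol off its electronic barrier and expect to be within 0.7 kcal/mol, as for at least four in five counted steps. Checked on this step itself: 19.6 kcal/mol from the rule, 20.1 kcal/mol from the calculation, a distance of 0.5 kcal/mol, inside the margin.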